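`N[N:2]1[C:7](=O)[CH2:6][CH2:1]1`

Look at what both reactions share before you look at what sets them apart. Each starts from a ring of four atoms: N2, C7, C6 and C1, with a carbonyl oxygen on C7. In each, C1-C6 breaks and N2-C7 breaks. C6-C7 rises to a double bond and C1-N2 rises to a double bond, and the fragment holding C6 and C7 leaves as `[CH2:6]=[C:7]=O` both times.

What is changed? Only the group on N2. The amino member is `N[N:2]1[CH2:1][CH2:6][C:7]1=O` and the hydroxy member is `O=[C:7]1[CH2:6][CH2:1][N:2]1O`. Where does that group sit? Directly on a reacting atom: N2 gives up its bond to C7 and turns its bond to C1 into a double bond. The other fragment is `C=NN` in one case and `C=NO` in the other.

You now have questions to put. What does the swap do to the barrier? How far has each breaking bond come at the saddle point? Where does each step end?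

A word on conventions: energies are given in electronic energy at ωB97M-V/def2-TZVP//B3LYP-D3(BJ)/def2-SVP in the gas phase, unless something else is named, and a barrier is counted from the minimum at the reactant end of the path. For the barrier, the calculation finds that going from the amino member to the hydroxy member lowers the barrier in electronic energy above the minimum at the reactant end of the path at ωB97M-V/def2-TZVP//B3LYP-D3(BJ)/def2-SVP in the gas phase by 5.9 kcal/mol, from 71.3 kcal/mol to 65.4 kcal/mol.

Now the transition states, where the reacting atoms form a ring of four atoms. Note that bond orders are Wiberg bond orders in the IAO basis, at B3LYP-D3(BJ)/def2-SVP. The changed group stands on N2. The bond to ask about is N2-C7, set against its partner C1-C6. Which of them has gone further? In the computed structures, at the transition state of the amino member, C1-C6 is further along than N2-C7. Turn to the other compound, and at the transition state of the hydroxy member, N2-C7 is less advanced than C1-C6. Set side by side, the two members are about the same in the mean share of their change in bond order that the two breaking bonds have made, the share of its change in bond order that C1-C6 has made, the share of its change in bond order that N2-C7 has made and the synchronicity, all at the transition state. As for the place on the path, the transition state is central in both members.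

Where does each step end? At the product side, the reaction energy in electronic energy between the minima at the two ends of the path at ωB97M-V/def2-TZVP//B3LYP-D3(BJ)/def2-SVP in the gas phase for the hydroxy member, 21.0 kcal/mol, is lower than that for the amino member, 29.1 kcal/mol.

Finally, look at the barriers as the geometry's own method gives them. One optimisation yields a barrier for the amino member of 67.5 kcal/mol in electronic energy above the minimum at the reactant end of the path at B3LYP-D3(BJ)/def2-SVP in the gas phase. Its counterpart yields a barrier for the hydroxy member of 62.2 kcal/mol in electronic energy above the minimum at the reactant end of the path at B3LYP-D3(BJ)/def2-SVP in the gas phase.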